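Let us read this step from its structures, beginning with the groups on and next to the reacting atoms: `C[CH:8]=[CH2:6].N[C:7](=O)[O:2]O>>C[CH:8]([O:2]O)[CH2:6][C:7](N)=O`. A class here gathers steps in which the same bonds change; in this step a carbon-carbon bond forms, a carbon-oxygen bond forms, a carbon-oxygen bond breaks and a carbon-carbon double bond becomes a single bond; its fellow members are steps that start from two molecules, from a public data set, recomputed here. In the steps of one class the same bonds change and the same ones share an atom; the members have at most 10 non-hydrogen atoms.

What sits on the double bond? The molecule is propene: C8 bears a methyl group and one hydrogen, and C6 is a methylene end with two hydrogens. And what sits on the partner? It is a small peroxy acid. C7 carries an amino group and a carbonyl oxygen and is also bonded to O2, and O2 in turn carries a hydroxyl group, so an oxygen-oxygen link stands right next to the reacting atoms. Is there a charge anywhere? Both molecules are drawn neutral, with no formal charge on any atom.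

Which bonds change, then? C7-O2 breaks, C6-C7 forms, C8-O2 forms, and C8-C6 drops to a single bond. Which atoms take part at the saddle point? There C6, C7, O2 and C8 form a ring of four atoms. What is new in the product? C8 now bears a hydroperoxy group, and C6 is a methylene group that links C8 to a primary amide.

Both barriers are electronic energies in the gas phase, counted from the separated molecules, on geometries from B3LYP-D3(BJ)/def2-SVP. Between M06-2X/def2-TZVP and ωB97M-V/def2-TZVP this step's barrier moves by -2.3 kcal/mol: from 54.0 kcal/mol to 51.7 kcal/mol. In its class, 179 steps computed alike, the same change comes to -2.8 kcal/mol in the median and to between -4.1 kcal/mol and -1.7 kcal/mol in eight of ten: this step lies inside that span. For a next step computed alike expect the barrier at ωB97M-V/def2-TZVP within 1.3 kcal/mol of its barrier at M06-2X/def2-TZVP plus the class's median: eight of ten or more of the counted steps lay inside. Left as it stands, this step's 54.0 kcal/mol at M06-2X/def2-TZVP lies 2.3 kcal/mol from its barrier at ωB97M-V/def2-TZVP; the class's median added gives a sum of 51.2 kcal/mol, 0.5 kcal/mol away: within the allowance. This step belongs to the 179 steps counted.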